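Take the drawing before anything else: `CS[c:7]1o[cH:9][cH:6][cH:2]1.FC[CH:4]=[O:1]>>CS[C@:7]12O[C@H:9]([CH:6]=[CH:2]1)[C@@H:4](CF)[O:1]2`. A methylthio group sits on C7, the ring carbon next to the ring oxygen, and C9 on the other side of that oxygen bears a hydrogen. C4 is the carbonyl carbon, it carries the fluoromethyl group, and O1 is its oxygen. Two bonds must form, C9-C4 and C7-O1. C4-O1 drops to a single bond, as do C9-C6 and C2-C7, and C6-C2 rises to a double bond. On this exo path the reacting atoms form a ring of six atoms at the transition state.

The step drawn here, read from left to right, is a hetero-Diels-Alder reaction of a diene with a heterodienophile.

What could be asked of these structures alone? The forecaster reasoned that the methylthio group on C7 and the fluoromethyl group on C4 should lower the barrier against a plain ring and a plain aldehyde. It reasoned that the cost of giving up the ring's stabilisation should remain, and that a strong carbon-oxygen double bond would still have to become a single bond. The forecaster judged aldehydes poor partners for such rings. The forecaster reasoned that turning two pi bonds into two sigma bonds should pay. It expected the lost ring stabilisation and the carbonyl partner to shrink that gain. The forecaster expected a step that ends below the separated molecules.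

A number needs a convention behind it: unless the sentence names something else, read every energy as electronic energy at ωB97M-V/def2-TZVP on geometries from B3LYP-D3(BJ)/def2-SVP in the gas phase and every barrier as measured from the separated molecules. How high is the saddle point, then? The calculation has a barrier of 17.0 kcal/mol above the separated molecules, in electronic energy at ωB97M-V/def2-TZVP//B3LYP-D3(BJ)/def2-SVP in the gas phase. The blind forecast of 26.0 kcal/mol for the barrier in electronic energy above the separated molecules at ωB97M-V/def2-TZVP//B3LYP-D3(BJ)/def2-SVP in the gas phase turned out 9.0 kcal/mol too high.

But which energy is meant? Zero-point motion brings a barrier of 19.4 kcal/mol above the separated molecules, in electronic energy with zero-point energy at ωB97M-V/def2-TZVP//B3LYP-D3(BJ)/def2-SVP in the gas phase. Enthalpy brings a barrier of 18.2 kcal/mol above the separated molecules, in enthalpy at ωB97M-V/def2-TZVP//B3LYP-D3(BJ)/def2-SVP in the gas phase. With harmonic vibrations, the step shows a barrier of 33.8 kcal/mol above the separated molecules, in free energy (harmonic, 1 atm) at ωB97M-V/def2-TZVP//B3LYP-D3(BJ)/def2-SVP in the gas phase. Can soft vibrations be trusted as harmonic? The treatment of low modes after Grimme gives each vibration an entropy between that of a harmonic oscillator and that of a free rotor, closer to the rotor the softer the vibration, while zero-point energy and enthalpy stay harmonic. That treatment yields a barrier of 33.5 kcal/mol above the separated molecules, in free energy (low modes after Grimme, 1 atm) at ωB97M-V/def2-TZVP//B3LYP-D3(BJ)/def2-SVP in the gas phase. And the standard state? The harmonic treatment there yields a barrier of 31.9 kcal/mol above the separated molecules, in free energy (harmonic, 1 M) at ωB97M-V/def2-TZVP//B3LYP-D3(BJ)/def2-SVP in the gas phase. The low-mode treatment there yields a barrier of 31.7 kcal/mol above the separated molecules, in free energy (low modes after Grimme, 1 M) at ωB97M-V/def2-TZVP//B3LYP-D3(BJ)/def2-SVP in the gas phase.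

From where, though, is the climb counted? The two partners can first form a complex, and from that zero the calculation has a barrier of 22.1 kcal/mol above the complex of the two partners, in electronic energy at ωB97M-V/def2-TZVP//B3LYP-D3(BJ)/def2-SVP in the gas phase. The same zero carries a barrier of 25.2 kcal/mol above the complex of the two partners, in free energy (low modes after Grimme, 1 M) at ωB97M-V/def2-TZVP//B3LYP-D3(BJ)/def2-SVP in the gas phase. How far apart do the two zeros lie? Counted from the complex of the two partners the barrier in electronic energy at B3LYP-D3(BJ)/def2-SVP in the gas phase is 8.7 kcal/mol higher than counted from the separated molecules. Keep basis-set superposition in mind: with a double-zeta basis, partners that sit close use each other's basis functions, so the complex and the saddle point both come out a few kcal/mol too low relative to the separated molecules.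

Where does the step lead? The calculation arrives at a -2.8 kcal/mol reaction energy between the separate, relaxed molecules of the two sides, in electronic energy at ωB97M-V/def2-TZVP//B3LYP-D3(BJ)/def2-SVP in the gas phase. The blind forecast of -6.0 kcal/mol for the reaction energy in electronic energy between the separate, relaxed molecules of the two sides at ωB97M-V/def2-TZVP//B3LYP-D3(BJ)/def2-SVP in the gas phase turned out 3.2 kcal/mol too low. The path then shows a 2.4 kcal/mol reaction energy between the minima at the two ends of the path, in electronic energy at ωB97M-V/def2-TZVP//B3LYP-D3(BJ)/def2-SVP in the gas phase. The same path also shows a 9.6 kcal/mol reaction energy between the minima at the two ends of the path, in electronic energy at B3LYP-D3(BJ)/def2-SVP in the gas phase.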